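Student: What happens, bond by bond, when the epoxide `O=CC[C@H]1CO1` opens to `[CH-]=[O+]CCC=O`, and how high is the climb?

Tutor: Let us begin with what the drawings show. The labelled reaction is `O=CC[C@@H:2]1[O:1][CH2:5]1>>O=CC[CH2:2][O+:1]=[CH-:5]`. The reactant holds a ring of three atoms, C2, O1 and C5. C2 carries a saturated methylene group that leads on to an aldehyde group, and it has one hydrogen of its own. C5 is a methylene end of the ring with nothing else on it, and H5 is one of its hydrogens. In the product the ring is gone. The bond C2-C5 breaks. The bond C5-H5 breaks, and the bond C2-H5 forms, so H5 moves from one ring carbon to its neighbour. O1 stays attached to both carbons, and C5 is drawn with a formal negative charge next to a formally positive O1. The three reacting atoms C2, C5 and H5 form a small ring of their own at the transition state.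

What would one expect from these structures alone? A forecaster reasoned that the product would lie high above the reactant, since it thought that the carbon left at C5 would have only the neighbouring oxygen to support it. The forecaster judged that the saturated chain on C2 would give no help to the migration. It reasoned that a product so high in energy should pull the transition state toward the product side, so it expected a late one. Within the migration the forecaster expected C5-H5 to lengthen before C2-H5 would be built up. It also expected a single stage with no resting place on the way. The forecaster thought that the barrier would be like that of cleaving a ring bond between carbons with scant compensation.

Now we walk the path. Two conventions come in here: energies are given in electronic energy at B3LYP-D3(BJ)/def2-SVP in the gas phase, unless something else is named, and a barrier is counted from the minimum at the reactant end of the path; and charges are IAO charges and bond orders are Wiberg bond orders in the IAO basis.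

Look at the position of H5 between its two carbons, and at the ring bond beside it, at a point on the way up: 25% into the stretch of the path in which the bonds change, the electronic energy at B3LYP-D3(BJ)/def2-SVP in the gas phase stands at 66.6 kcal/mol above the minimum at the reactant end of the path; C2-H5 is 1.55 Å long (bond order 0.14), C5-H5 is 1.17 Å long (0.77), C2-C5 is 1.78 Å long (0.76).

Next, keep your eye on the same three bonds at the top of the path. There, 60% into that stretch the energy stands at 80.0 kcal/mol; C2-H5 is 1.17 Å long (bond order 0.68), C5-H5 is 1.59 Å long (0.21), C2-C5 is 1.88 Å long (0.36). As to where this top lies, the transition state lies at 60% of the stretch of the path in which the bonds change. On that position, the blind forecast that the transition state would be late holds: judged by how far the bond changes have come, the transition state is late.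

Do the three bonds change one after the other? For the hydrogen, C5-H5 is half changed at 42% of the stretch of the path in which the bonds change, and C2-H5 is half changed at 44% of that stretch. For the ring bond, C2-C5 is half changed at 44% of that stretch. At the top itself, C5-H5 and C2-H5 are about equally far along at the transition state. On the sequence, the blind forecast that C5-H5 would change before C2-H5 along the path stays open: the calculation does not settle it.

How many stages does the path have? On its shape, the forecast that the path would run in one stage holds: the path runs in one stage.

That leaves the height. For the path we have followed, the calculation gives a barrier of 80.0 kcal/mol in electronic energy above the minimum at the reactant end of the path at B3LYP-D3(BJ)/def2-SVP in the gas phase. With the energy taken again on the same geometries, the calculation gives a barrier of 77.6 kcal/mol in electronic energy above the minimum at the reactant end of the path at ωB97M-V/def2-TZVP//B3LYP-D3(BJ)/def2-SVP in the gas phase. On the height, the blind forecast of 62.0 kcal/mol for the barrier in electronic energy above the minimum at the reactant end of the path at B3LYP-D3(BJ)/def2-SVP in the gas phase came out 18.0 kcal/mol too low.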